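`N#C/[CH:6]=[CH:4]/[CH:9]=[CH2:8].C[N:2]=[O:3]`

The bonds change within a ring of six reacting atoms at the saddle point: N2, O3, C8, C9, C4 and C6. The diene `[CH2:8]=[CH:9]/[CH:4]=[CH:6]/C#N` brings the four carbon atoms, with the cyano group on C6 and a methylene end at C8. The partner `C[N:2]=[O:3]` brings N2, which bears a methyl group, and O3. Two bonds form: C6-N2 is a new bond at the carbon that carries the cyano group, and C8-O3 is a new bond at the methylene end. Within the diene, C6-C4 drops to a single bond and C9-C8 drops to a single bond, while C4-C9 rises to a double bond. Between the two heteroatoms, N2-O3 drops to a single bond. The product `C[N:2]1[O:3][CH2:8][CH:9]=[CH:4][C@H:6]1C#N` keeps all atoms of both molecules, and C6 becomes a stereocentre. The transition state is endo.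

The saddle point and the minima on both sides were optimised once, and each further level is a single point on those structures. How high is the barrier at the geometry's own level? What does each of the other levels give for it? What does each give for the reaction energy? For the energies, the level is B3LYP-D3(BJ)/def2-SVP in the gas phase and the energies are given in electronic energy, unless something else is named; a barrier is counted from the separated molecules.

In the calculation, with the saddle point and the minima on both sides kept as optimised at B3LYP-D3(BJ)/def2-SVP, the barrier in electronic energy above the separated molecules in the gas phase comes to 7.4 kcal/mol at B3LYP-D3(BJ)/def2-SVP, 8.0 kcal/mol at B3LYP-D3(BJ)/6-31G(d) and 14.2 kcal/mol at M06-2X/6-311+G(d,p).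

The reaction energies come next, in the same order of levels. The geometry's own level yields a reaction energy in electronic energy between the separate, relaxed molecules of the two sides at B3LYP-D3(BJ)/def2-SVP in the gas phase that comes to -29.0 kcal/mol. The single points with the second basis set give a reaction energy in electronic energy between the separate, relaxed molecules of the two sides at B3LYP-D3(BJ)/6-31G(d)//B3LYP-D3(BJ)/def2-SVP in the gas phase that comes to -27.8 kcal/mol. The third level returns a reaction energy in electronic energy between the separate, relaxed molecules of the two sides at M06-2X/6-311+G(d,p)//B3LYP-D3(BJ)/def2-SVP in the gas phase that comes to -32.5 kcal/mol.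

Now the shifts of the barrier against the geometry's own level. For the second level, in electronic energy in the gas phase, the change from B3LYP-D3(BJ)/def2-SVP to B3LYP-D3(BJ)/6-31G(d)//B3LYP-D3(BJ)/def2-SVP moves the barrier, counted from the separated molecules, by 0.6 kcal/mol, which counts as about the same. For the third level, in electronic energy in the gas phase, the change from B3LYP-D3(BJ)/def2-SVP to M06-2X/6-311+G(d,p)//B3LYP-D3(BJ)/def2-SVP raises the barrier, counted from the separated molecules, by 6.9 kcal/mol.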